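The bond that has to be broken in `O=C[C:9]1=[CH:2][CH2:7][S:5][CH:6]=[CH:1]1>>O=C/[C:9]([CH:2]=[CH2:7])=[CH:1]/[CH:6]=[S:5]` is S5-C7; every other change is a change of order between atoms that stay bonded. As drawn, from left to right, this step is a six-electron ring opening of a 2H-thiopyran, in which the bond from sulfur to the saturated ring carbon breaks, to an open-chain thiocarbonyl compound with a cis middle double bond. The reactant is a six-membered ring of C9, C2, C7, S5, C6 and C1, with sulfur as its only heteroatom. C9 carries the formyl group, and C7 is the ring's methylene carbon, bonded to C2 and S5. The ring's two double bonds are C9-C2 and C1-C6, and each drops to a single bond in the product. The product is an open chain with S5 at one end, as the thiocarbonyl sulfur on C6, and C7 at the other, as a methylene end on C2. On this side S5-C6 rises to a double bond, C7-C2 rises to a double bond, and C9-C1 rises to a double bond. C9 bears the formyl group and the vinyl group made up of C2 and C7. The comparison is of electronic energies in the gas phase; each reaction energy is taken between the reactant and the product, each at its lowest located minimum; the geometries come from B3LYP-D3(BJ)/def2-SVP and stay the same at both levels. This step's reaction energy is 21.9 kcal/mol at M06-2X/def2-TZVP and 23.2 kcal/mol at ωB97M-V/def2-TZVP; the shift is +1.3 kcal/mol. In this class, with 290 steps counted, the same change of level shifts the reaction energy by +1.4 kcal/mol in the median, by +0.8 kcal/mol to +1.7 kcal/mol in eight of ten; among those counted, this step lies inside that span. Given a further step of the class, add 1.4 kcal/mol to the value at M06-2X/def2-TZVP, and the result estimates its reaction energy at ωB97M-V/def2-TZVP, with a margin of 0.6 kcal/mol (how far the span above reaches from its median); it is the shift's spread that the margin measures: how near either level comes to the true value is another matter. Worked on this step, 21.9 kcal/mol plus 1.4 kcal/mol makes 23.3 kcal/mol; the value computed at ωB97M-V/def2-TZVP is 23.2 kcal/mol; 0.1 kcal/mol apart, inside the margin.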